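`Cl[B:6](Cl)[CH2:5]/[CH:3]=[CH:1]/c1ccccn1>>Cl[B:6](Cl)[C@@H:1](c1ccccn1)[CH:3]=[CH2:5]`

`C[Si](C)(C)/[CH:1]=[CH:3]/[CH2:5][B:6](Cl)Cl>>C[Si](C)(C)[C@H:1]([CH:3]=[CH2:5])[B:6](Cl)Cl`

As drawn, from left to right, either reaction is a 1,3-borotropic shift of an allylboron compound.

What stays the same in both: a three-carbon chain of C5, C3 and C1, with a boron atom, B6, on the methylene carbon C5. B6 carries two chlorines, and they stay on it throughout. In the reactant, C3 and C1 share the double bond, and C1 has one hydrogen plus the varied group. The bond changes are identical for the two members: B6-C1 forms, B6-C5 breaks, C3-C1 drops to a single bond, and C5-C3 rises to a double bond.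

The one thing that differs is the group on C1. In the 2-pyridyl member it is a pyridine ring, attached to C1 through the ring carbon next to the nitrogen. In the trimethylsilyl member it is a silicon atom carrying three methyl groups, bonded directly to C1. Either way, the group sits right on a reacting atom, the carbon that takes up the new bond to boron.

Each product is an isomer of its reactant and is again an allylboron compound. Its C1 is a stereocentre bearing boron, hydrogen, the varied group and a vinyl group made of C3 and C5.

The two barriers have one kind of zero: the reactant at its lowest located minimum; a gap is called only where it is larger than 1.0 kcal/mol; no structure is optimised anew for either level: the geometries are those of B3LYP-D3(BJ)/def2-SVP; the kind of energy and the medium stay the same throughout: electronic energy, in the gas phase.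

The barriers at B3LYP/def2-SVP are 26.9 kcal/mol for the 2-pyridyl member and 24.7 kcal/mol for the trimethylsilyl member; the trimethylsilyl member's is the lower by 2.2 kcal/mol.

The 2-pyridyl member's barrier stands at 24.5 kcal/mol and the trimethylsilyl member's at 21.2 kcal/mol at B3LYP-D3(BJ)/def2-SVP; the trimethylsilyl member's is the lower by 3.3 kcal/mol.

The 2-pyridyl member's barrier moves by -2.4 kcal/mol from B3LYP/def2-SVP to B3LYP-D3(BJ)/def2-SVP, the trimethylsilyl member's by -3.5 kcal/mol; the gap between the two, counted as the trimethylsilyl member's barrier less the 2-pyridyl member's, changes from -2.2 kcal/mol to -3.3 kcal/mol, by 1.1 kcal/mol.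

With 90 pairs of 91 reactions of this class counted, the median size of a barrier's move is 2.5 kcal/mol, that of a gap's move 0.8 kcal/mol; 1.1 kcal/mol or less holds for eight of ten gaps; among the 57 pairs with a called gap at B3LYP/def2-SVP the order is the same at B3LYP-D3(BJ)/def2-SVP for 52, the other way round for none and too close to call for 5; this pair is among those counted.

Should a further pair of this class come up, the gap at B3LYP/def2-SVP stands for the gap at B3LYP-D3(BJ)/def2-SVP, give or take 1.1 kcal/mol in eight cases of ten; a barrier by itself moves by 2.5 kcal/mol in the median, at least twice as far as a gap (0.8 kcal/mol); the 1.1 kcal/mol comes from the spread of the gaps' moves and holds nothing of the error of either level.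

This pair's gap moves by 1.1 kcal/mol, within the 1.1 kcal/mol that eight of ten keep; and the order stands: the lower barrier is the trimethylsilyl member's at B3LYP/def2-SVP and at B3LYP-D3(BJ)/def2-SVP.

How often such an estimate holds was counted on some computed cases of the class; for further cases it may hold less often.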